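`FC(F)(F)c1cccc([C@@H:6]2[CH:8]=[C:3](C(F)(F)F)[O:4]2)c1>>FC(F)(F)c1cccc(/[CH:6]=[CH:8]/[C:3](C(F)(F)F)=[O:4])c1`

`FC(F)(F)[C:3]1=[CH:8][C@@H:6](C2CC2)[O:4]1>>FC(F)(F)[C:3](/[CH:8]=[CH:6]/C1CC1)=[O:4]`

Read from left to right, both reactions drawn here are of one class: each is a four-electron ring opening of a 2H-oxete.

One thing differs between the two drawings: the group on C6. The 3-(trifluoromethyl)phenyl member carries a benzene ring with a trifluoromethyl group meta to the point of attachment; the cyclopropyl member carries a three-membered carbon ring, joined through one of its carbons. Everything else is shared. Each reactant is a four-membered ring of one oxygen and three carbons. Walking round it: O4 is singly bonded to C3, C3 is double-bonded to C8, C8 is singly bonded to C6, and C6 closes back onto O4. C3 bears a trifluoromethyl group of its own, C8 one hydrogen, C6 one hydrogen plus the varied group. Note for later: the trifluoromethyl on the benzene ring of the 3-(trifluoromethyl)phenyl member is a separate group from the one on C3, and it stands further off from the reacting atoms. In both members O4-C6 breaks, and no bond forms between atoms that were unbonded. O4-C3 rises to a double bond, C3-C8 drops to a single bond, and C8-C6 rises to a double bond. The varied group therefore sits directly on an atom of the breaking bond. Each product is an open-chain enone, a trifluoromethyl ketone: C3 and O4 make the carbonyl, C8 and C6 make the alkene, drawn trans, with the varied group on C6.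

All barriers here are electronic energies from one level, B3LYP-D3(BJ)/def2-SVP; for either member a barrier is the height above the reactant at its lowest located minimum; the geometries come from the gas phase for both media; at 1.0 kcal/mol or less a gap counts as too close to call.

In the gas phase, the 3-(trifluoromethyl)phenyl member has a barrier of 16.4 kcal/mol and the cyclopropyl member one of 17.5 kcal/mol; the gap is 1.1 kcal/mol, and the lower barrier is the 3-(trifluoromethyl)phenyl member's.

For the 3-(trifluoromethyl)phenyl member the barrier in a conductor-like polarizable continuum model of acetonitrile is 14.1 kcal/mol, for the cyclopropyl member it is 14.7 kcal/mol; the gap, 0.6 kcal/mol, is too close to call.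

The 3-(trifluoromethyl)phenyl member's barrier moves by -2.3 kcal/mol from the gas phase to the conductor-like model of acetonitrile, the cyclopropyl member's by -2.8 kcal/mol; the cyclopropyl member's barrier less the 3-(trifluoromethyl)phenyl member's makes a gap of +1.1 kcal/mol before the change and of +0.6 kcal/mol after, a move of 0.5 kcal/mol.

Across 367 counted pairs of 263 reactions in this class, a barrier's move has a median size of 1.8 kcal/mol, a gap's move one of 0.4 kcal/mol, and eight of ten gaps move by no more than 0.9 kcal/mol; where the gap is called in the gas phase, in 295 pairs, the order holds in the conductor-like model of acetonitrile in 286, turns in none and is too close to call in 9; this pair is one of those counted.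

For a further pair of this class, what the gap is in the gas phase serves as the estimate in the conductor-like model of acetonitrile, and eight of ten stay within 0.9 kcal/mol of that; a single barrier is another matter: its median move, 1.8 kcal/mol, is at least twice the gap's, 0.4 kcal/mol; these numbers are on the change of medium alone, not on how true the continuum model is.

This pair's gap moves by 0.5 kcal/mol, within the allowance of 0.9 kcal/mol; the order of the two is called in the gas phase and too close to call in the conductor-like model of acetonitrile.

How often such an estimate holds was counted on some computed cases of the class; for further cases it may hold less often.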